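`c1cncc(-[n:4]2[n:9][cH:1][n:6][n:3]2)c1>>c1cncc([N-:4][N+:9]#[CH:1])c1.[N:6]#[N:3]`

`Clc1ccccc1-[n:4]1[n:9][cH:1][n:6][n:3]1>>Clc1ccccc1[N-:4][N+:9]#[CH:1].[N:6]#[N:3]`

Each of the two reactions drawn here, read from left to right, is a loss of dinitrogen from a 2-substituted tetrazole to a nitrile imine.

The single change between the two structures is the group on N4: a 3-pyridyl group in the 3-pyridyl member, a 2-chlorophenyl group in the 2-chlorophenyl member. In the 3-pyridyl member this group is a six-membered ring of five carbons and one nitrogen, and one carbon separates the ring nitrogen from the carbon bonded to N4. In the 2-chlorophenyl member it is a ring of six carbons, with the chlorine on a carbon adjacent to the carbon bonded to N4. The remainder of each molecule is a five-membered tetrazole ring, with N4, N9, C1, N6 and N3 in ring sequence. C1 is the one ring carbon and bears a hydrogen. In both reactions, C1-N6 breaks and N4-N3 breaks, which divides the ring into two fragments. The varied group is attached directly to N4, an atom of the breaking bond N4-N3. One product is dinitrogen, with N3 and N6 joined by a triple bond. The other is the nitrile imine, a chain from N4, which bears the varied group and a formal negative charge, through N9, with a formal positive charge, to C1, triply bonded to N9.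

The zero of both barriers is the reactant at its lowest located minimum; two barriers that lie 1.0 kcal/mol or less apart count as too close to call; no structure is optimised anew in the solvent model: the geometries are the gas-phase ones; every barrier below is an electronic energy at B3LYP-D3(BJ)/def2-SVP. For the 3-pyridyl member the barrier in the gas phase is 39.2 kcal/mol, for the 2-chlorophenyl member it is 37.2 kcal/mol; the gap is 2.0 kcal/mol, and the lower barrier is the 2-chlorophenyl member's. In a conductor-like polarizable continuum model of toluene the barrier is 40.1 kcal/mol for the 3-pyridyl member and 38.9 kcal/mol for the 2-chlorophenyl member: the two lie 1.2 kcal/mol apart, and the 2-chlorophenyl member has the lower barrier. The 3-pyridyl member's barrier moves by +0.9 kcal/mol from the gas phase to the conductor-like model of toluene, the 2-chlorophenyl member's by +1.7 kcal/mol: the gap (the 2-chlorophenyl member's barrier less the 3-pyridyl member's) goes from -2.0 kcal/mol to -1.2 kcal/mol and so moves by 0.8 kcal/mol. Over 46 counted pairs, made of 46 reactions of this class, the median size of a barrier's move is 1.7 kcal/mol, that of a gap's move 0.2 kcal/mol; 0.7 kcal/mol or less is the move of eight gaps in ten; where the gap is called in the gas phase, in 30 pairs, the order holds in the conductor-like model of toluene in 27, turns in none and is too close to call in 3; this pair is one of those counted. Should a further pair of this class come up, the gap in the conductor-like model of toluene is usually found within 0.7 kcal/mol of the gap in the gas phase; a barrier by itself moves by 1.7 kcal/mol in the median, at least twice as far as a gap (0.2 kcal/mol); these numbers leave aside how near the continuum model comes to the truth. This pair's own move of the gap, 0.8 kcal/mol, lies beyond the 0.7 kcal/mol that covers eight cases of ten; and the order stands: the lower barrier is the 2-chlorophenyl member's in the gas phase and in the conductor-like model of toluene.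

How often such an estimate holds was counted on some computed cases of the class; for further cases it may hold less often.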